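The acetoxy member `[CH2:8]=[CH:4]/[CH:7]=[CH:6]\[CH:2]=[CH:5]/OC(C)=O` and the acetyl member `[CH2:8]=[CH:4]/[CH:7]=[CH:6]\[CH:2]=[CH:5]/C(C)=O` each have a chain of six carbons with three carbon-carbon double bonds, and they differ only in the group on C5. In the acetoxy member an oxygen joins this group to C5, whereas in the acetyl member a carbonyl carbon does. C5 is one end of the chain and C8, a methylene end, is the other. C8-C5 forms as a new bond, so the change sits directly on a reacting atom. In the same step C2-C5, C7-C6 and C8-C4 drop to single bonds, while C4-C7 and C6-C2 rise to double bonds.

The forecaster reasoned that the acetyl group would extend the conjugated system of the reactant and that this stabilization would be lost as C5 pyramidalized. The forecaster argued that the acetoxy group would conjugate more weakly because its oxygen lone pair would already be committed to the ester carbonyl. The forecaster thought that the other oxygen lone pair could interact favorably with the developing C8-C5 bond. The forecaster concluded that the acetoxy member would have the lower barrier and guessed the size of the gap.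

Energies are given in electronic energy at ωB97M-V/def2-TZVP//B3LYP-D3(BJ)/def2-SVP in the gas phase, unless something else is named, and a barrier is counted from the reactant at its lowest located minimum. The blind forecast that the acetoxy member would have the lower barrier does not hold: the barrier in electronic energy above the reactant at its lowest located minimum at ωB97M-V/def2-TZVP//B3LYP-D3(BJ)/def2-SVP in the gas phase for the acetoxy member, 34.9 kcal/mol, is higher than that for the acetyl member, 30.1 kcal/mol. On the size of the gap between the members, the blind forecast of 1.5 kcal/mol for the gap by which the acetoxy member would lie below the other, both barriers taken in electronic energy above the reactant at its lowest located minimum at ωB97M-V/def2-TZVP//B3LYP-D3(BJ)/def2-SVP in the gas phase, came out 6.3 kcal/mol too large. With the acetoxy group in place of the acetyl group on C5, the barrier in electronic energy above the reactant at its lowest located minimum at ωB97M-V/def2-TZVP//B3LYP-D3(BJ)/def2-SVP in the gas phase of the acetoxy member lies 4.8 kcal/mol above that of the acetyl member. 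

The bond to look at next is C8-C5, which joins the two ends of the chain. By bond order is meant the Wiberg bond order in the IAO basis, by charge the IAO charge, at B3LYP-D3(BJ)/def2-SVP. For this new bond, the share of its change in bond order that C8-C5 has made at the transition state of the acetyl member, 35%, and that at the transition state of the acetoxy member, 39%, are about the same. The transition state is early in both members. At the end of the step, the reaction energy in electronic energy between the separate, relaxed molecules of the two sides at ωB97M-V/def2-TZVP//B3LYP-D3(BJ)/def2-SVP in the gas phase for the acetoxy member, -19.5 kcal/mol, is lower than that for the acetyl member, -18.4 kcal/mol. A second pair of barriers comes from the method used for the geometries: the barrier in electronic energy above the reactant at its lowest located minimum at B3LYP-D3(BJ)/def2-SVP in the gas phase for the acetyl member, 29.9 kcal/mol, is lower than that for the acetoxy member, 33.9 kcal/mol.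

The remaining comparison concerns the two atoms of the new bond at the transition state. At the atom that carries the group, the charge on C5 at the transition state of the acetoxy member, 0.05 e, is more positive than that at the transition state of the acetyl member, -0.18 e. At the methylene end, the charge on C8 at the transition state of the acetyl member, -0.25 e, is more positive than that at the transition state of the acetoxy member, -0.29 e. Does the charge on C8 at the transition state go along with the barrier in this pair?

In this pair the lower barrier in electronic energy above the reactant at its lowest located minimum at ωB97M-V/def2-TZVP//B3LYP-D3(BJ)/def2-SVP in the gas phase goes with the less negative charge on C8 at the transition state.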